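A synthetic chemist starts where the forecaster started: with two drawings, a list of the bonds that change, the level and the medium. The forecaster could see all of that, and it could see no number from the calculation. Nothing in a drawing gives the height of a climb or a distance at a saddle point. The reaction as drawn is `COc1cccc([C:5]#[C:3][CH2:4][N+:6](C)(C)[O-:7])c1>>COc1cccc([C:5](=[C:3]=[CH2:4])[O:7][N:6](C)C)c1`.

The step drawn here, read from left to right, is a [2,3] shift of propargylamine N-oxides to O-allenyl hydroxylamines.

On the left, a benzene ring carries a methoxy group and, meta to it, the alkyne carbon C5. C5 is triple-bonded to C3, and C3 is joined to the methylene carbon C4. C4 sits on N6, which bears two methyl groups and the oxygen O7, with a formal plus charge on nitrogen and a formal minus charge on oxygen. On the right, O7 sits on C5 and is still bonded to N6, while C5, C3 and C4 make up an allene with C4 as its methylene end. Both formal charges are gone from the drawing. So C5-O7 forms and C4-N6 breaks, while C5-C3 is drawn triple on the left and double on the right, and C3-C4 gains double-bond character.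

The forecaster pictured O7 swinging onto C5 as C4-N6 let go, both events coupled in a single transition state. It reasoned that propargylic systems of this type would rearrange under mild conditions, and it guessed a barrier to suit. The forecaster expected the breaking C4-N6 to be stretched at the transition state, and it expected the forming C5-O7 to stay longer, because O7 would have to reach across to the remote alkyne carbon. The forecaster reasoned that the step should release a clear amount of free energy, since a charge-separated unit would give way to a neutral oxygen-nitrogen single bond. It judged that bond breaking would stand somewhat further on than bond making. It concluded that the transition state would be central.

Now the calculation, beginning with the bond that has to break. The path opens with a C4-N6 distance of 1.54 Å at the reactant end of the path, and the saddle point has a C4-N6 distance of 2.05 Å at the transition state. The forecast of 2.05 Å for C4-N6 is exactly the calculated value and counts as a hit.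

Turn to the new bond on the other side of the array. The path closes with a C5-O7 distance of 1.38 Å at the product end of the path, and the saddle point carries a C5-O7 distance of 2.14 Å at the transition state. The forecast of 2.15 Å for C5-O7 is 0.01 Å longer than the calculated value and counts as a hit.

Distances are one view of the saddle point, and electrons are another. Charges are IAO charges and bond orders are Wiberg bond orders in the IAO basis, at B3LYP-D3(BJ)/def2-SVP. The reactant end of the path has -0.71 e on O7 at the reactant end of the path, set against -0.49 e on O7 at the transition state. The pair for nitrogen is 0.29 e on N6 at the reactant end of the path and 0.19 e on N6 at the transition state. The alkyne carbon that takes the oxygen has -0.03 e on C5 at the reactant end of the path and 0.06 e on C5 at the transition state.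

The optimised saddle point has a C5-O7 bond order of 0.28 and a C4-N6 bond order of 0.42. Along the carbon chain it has a C3-C4 bond order of 1.39 and a C5-C3 bond order of 2.34. How far have the two drawn bonds come? C5-O7 has made 27% of its change in bond order, and C4-N6 has made 52% of its change in bond order. At the transition state, C4-N6 is further along than C5-O7, with a synchronicity of 0.69 at the transition state. On average the two forming and breaking bonds stand at 39% of their change in bond order at the transition state. The blind forecast that the transition state would be central does not hold: the transition state is early.

That leaves the energy of the step. The level is ωB97M-V/def2-TZVP//B3LYP-D3(BJ)/def2-SVP in the gas phase and the energies are given in free energy (harmonic, 1 atm), unless something else is named; a barrier is counted from the minimum at the reactant end of the path. Over the whole step the calculation gives a -17.3 kcal/mol reaction energy in free energy (harmonic, 1 atm) between the minima at the two ends of the path at ωB97M-V/def2-TZVP//B3LYP-D3(BJ)/def2-SVP in the gas phase. The climb comes out as a barrier in free energy (harmonic, 1 atm) above the minimum at the reactant end of the path at ωB97M-V/def2-TZVP//B3LYP-D3(BJ)/def2-SVP in the gas phase that comes to 19.7 kcal/mol. The blind forecast of 22.0 kcal/mol for the barrier in free energy (harmonic, 1 atm) above the minimum at the reactant end of the path at ωB97M-V/def2-TZVP//B3LYP-D3(BJ)/def2-SVP in the gas phase lies 2.3 kcal/mol over the calculated value.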